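Which atoms of the azide and the alkyne end up bonded to each other in this step, and what sits on them?

Start with the drawing: `Fc1c(F)c(F)c([N:3]=[N+:7]=[N-:9])c(F)c1F.FC(F)(F)[C:8]#[CH:5]>>Fc1c(F)c(F)c(-[n:3]2[n:7][n:9][cH:5][c:8]2C(F)(F)F)c(F)c1F`. As drawn, from left to right, this step is a 1,3-dipolar cycloaddition of an azide to an alkyne.

Take the groups on the reacting atoms of the left side. The azide `[N-:9]=[N+:7]=[N:3]c1c(F)c(F)c(F)c(F)c1F` is pentafluorophenyl azide: a benzene ring with five fluorine atoms and, on its sixth carbon, the azide chain. N3 is the chain's inner nitrogen and carries the pentafluorophenyl group, and both ring carbons next to the one bonded to N3 bear fluorine. N7 is the middle nitrogen, with the formal plus charge. N9 is the terminal nitrogen, with the formal minus charge. The alkyne `[CH:5]#[C:8]C(F)(F)F` is trifluoropropyne, and its two reacting carbons are joined by the triple bond. C8 bears the trifluoromethyl group, and C5 bears one hydrogen.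

On the right stands a single molecule, `Fc1c(F)c(F)c(-[n:3]2[n:7][n:9][cH:5][c:8]2C(F)(F)F)c(F)c1F`. Its new ring is a five-membered triazole: three nitrogens in a row and two carbons. Two bonds are new. N3-C8 forms between the two atoms that carry the groups, so the trifluoromethyl group and the pentafluorophenyl group stand on neighbouring ring atoms. N9-C5 forms between the terminal nitrogen and the carbon with the hydrogen. Nothing breaks as drawn: C8-C5 is drawn triple on the left and N7-N9 double, and both are ring bonds on the right. The formal charges on N7 and N9 are absent from the right side.

Energies, geometries and harmonic frequencies alike come from B3LYP-D3(BJ)/def2-SVP, gas phase; both reaction energies are taken between the separate, relaxed molecules of the two sides, the reactant side's energy being taken off the product side's; throughout this class two molecules become one; each species counts as an ideal gas at 1 atm, 298.15 K. In electronic energy the reaction energy is -73.0 kcal/mol, in free energy -55.9 kcal/mol: this step's correction comes to +17.1 kcal/mol. The entropy term alone comes to +13.5 kcal/mol: the product is one molecule where two moved and turned freely, and that motion is now vibration; the rest of the correction, +3.6 kcal/mol, is zero-point energy and thermal enthalpy. Class aside, over 22,021 computed steps in which two molecules become one, none larger than 28 non-hydrogen atoms, the median correction is +18.1 kcal/mol, four in five from +16.1 kcal/mol to +19.7 kcal/mol; so a step of no known class is estimated by its electronic reaction energy plus 18.1 kcal/mol, with 2.0 kcal/mol as the margin. That margin comes from the classes counted, most of them cycloadditions, and does not hold for every class: many steps that join two molecules add only about 15 kcal/mol. In this class by itself 427 steps are counted: a median correction of +18.3 kcal/mol, with four in five from +16.9 kcal/mol to +19.8 kcal/mol; this step lies inside that range. With the class known, add 18.3 kcal/mol to a further step's electronic reaction energy to get the one in free energy, with a margin of 1.5 kcal/mol, that range's farthest reach from its median; such a margin covers the correction alone and says nothing of how accurate either reaction energy is. For this step the count of molecules alone leads to -54.9 kcal/mol, the calculation to -55.9 kcal/mol: a gap of 1.0 kcal/mol, inside the count's margin of 2.0 kcal/mol. The class's rule on this step: -73.0 kcal/mol plus 18.3 kcal/mol gives -54.7 kcal/mol, 1.2 kcal/mol from the computed -55.9 kcal/mol, inside the class's margin of 1.5 kcal/mol; of the two the rule by the count of molecules lands nearer.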